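Student: How do I read this step, from the drawn structures through to its barrier?

Tutor: Begin with the drawing and name what sits on each reacting atom: `COC(=O)[N-:9][N+:7](C)=[CH2:1].C/[CH:3]=[CH:4]\CC#N>>COC(=O)[N:9]1[N:7](C)[CH2:1][C@@H:4](CC#N)[C@H:3]1C`. The first partner is `COC(=O)[N-:9][N+:7](C)=[CH2:1]`. Its chain runs C1, N7, N9. C1 is a methylene end, bonded to N7 alone among the heavy atoms. N7 bears the formal positive charge and a methyl group, and it is double-bonded to C1. N9 bears the formal negative charge and the methoxycarbonyl group, so a carbonyl carbon stands right next to that nitrogen. The second partner is `C/[CH:3]=[CH:4]\CC#N`. Its double bond joins C3 and C4. C3 bears a methyl group and one hydrogen. C4 bears one hydrogen and a cyanomethyl group, so the cyano group stands one carbon away from C4.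

Now compare the two sides. Two bonds form: C1-C4 and N9-C3. C1-N7 drops to a single bond, and C4-C3 drops to a single bond. The product as drawn holds a five-membered ring with two adjacent nitrogens. In it, C3 carries its methyl group next to N9, C4 carries the cyanomethyl group next to C1, and N7 keeps its methyl group. Both formal charges are gone.

The step drawn here, read from left to right, is a 1,3-dipolar cycloaddition of an azomethine imine to an alkene. The path followed here has an endo transition state, with the methyl group on C3 as the reference group.

Now we walk the path from the reactant end. Here the level is B3LYP-D3(BJ)/def2-SVP in the gas phase, energies are told in electronic energy and a barrier is measured from the complex of the two partners, save where something else is named. By bond order is meant the Wiberg bond order in the IAO basis.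

Keep your eye on the pairs C1, C4 and N9, C3: the point at 2% of the stretch of the path in which the bonds change has an electronic energy at B3LYP-D3(BJ)/def2-SVP in the gas phase of 7.5 kcal/mol above the complex of the two partners, with 2.78 Å for C1-C4 (bond order 0.06), 2.66 Å for N9-C3 (0.05).

Where does the transition state lie? 45% of the stretch of the path in which the bonds change lies before the transition state.

How far have C1-C4 and N9-C3 come in bond order at the transition state? The two forming bonds have made 35% of their change in bond order at the transition state, on average: by that measure (under 40% early, over 60% late) it is early; where it lies on the way, in per cent of the stretch, is another measure.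

How high is the barrier? The calculation finds a 16.0 kcal/mol barrier at B3LYP-D3(BJ)/def2-SVP in the gas phase, in electronic energy, above the complex of the two partners. Right beside it stands a 19.4 kcal/mol barrier at ωB97M-V/def2-TZVP//B3LYP-D3(BJ)/def2-SVP in the gas phase, in electronic energy, above the complex of the two partners. The path runs in one stage.

Return to C1-C4 and N9-C3 at the close of the stretch: the point at 100% of the stretch of the path in which the bonds change has an electronic energy at B3LYP-D3(BJ)/def2-SVP in the gas phase of 20.0 kcal/mol below the complex of the two partners, with 1.59 Å for C1-C4 (bond order 0.96), 1.62 Å for N9-C3 (0.88).

The point at 100% of that stretch is not the path's end: its energy stands 12.3 kcal/mol above the minimum at the product end of the path. The whole step has a -32.3 kcal/mol reaction energy at B3LYP-D3(BJ)/def2-SVP in the gas phase, in electronic energy, between the minima at the two ends of the path.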